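Let us start with the two molecules as they are drawn. The azide `C[Si](C)(C)[N:4]=[N+:9]=[N-:5]` carries a trimethylsilyl group on N4; next comes the central N9 with its formal positive charge, and then the terminal N5 with the formal negative charge. The other molecule, `C[C:2]1=[CH:6]C1`, is a ring of three carbons with a double bond between C2 and C6. What sits on those two carbons? C2 bears a methyl group, C6 bears a hydrogen, and both are joined to the same methylene carbon.

Now look at the product, `C[C@:2]12C[C@H:6]1[N:4]([Si](C)(C)C)[N:9]=[N:5]2`. The silyl-bearing nitrogen has found the hydrogen-bearing carbon: N4-C6 forms. The terminal nitrogen has found the methyl-bearing carbon: N5-C2 forms. C6-C2 drops to a single bond, and so does N4-N9. The three-carbon ring is kept, and a new ring of three nitrogens and two carbons is fused to it along the C6-C2 bond. Here is the whole change with its labels: `C[Si](C)(C)[N:4]=[N+:9]=[N-:5].C[C:2]1=[CH:6]C1>>C[Si](C)(C)[N:4]1[N:9]=[N:5][C@@:2]2(C)C[C@@H:6]12`.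

How do the reacting atoms arrange themselves at the saddle point? N4, N9, N5, C2 and C6 form a ring of five atoms there. The saddle point and the minima on both sides of it were optimised at B3LYP-D3(BJ)/def2-SVP, and every other level you will meet below is a single point on those geometries.

That leaves you with questions. How high is the barrier at the geometry's own level? What does each of the other levels give for it? And what does each give for the reaction energy?

A word on bookkeeping before any energy: what follows is electronic energy at B3LYP-D3(BJ)/def2-SVP in the gas phase wherever nothing else is named, with each barrier counted from the separated molecules.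

For the barriers, on the geometries optimised at B3LYP-D3(BJ)/def2-SVP, the saddle point's and those of the minima on both sides, the barrier in electronic energy above the separated molecules in the gas phase comes to 12.4 kcal/mol at B3LYP-D3(BJ)/def2-SVP, 12.6 kcal/mol at PBE0-D3(BJ)/def2-SVP, 16.3 kcal/mol at ωB97X-D/def2-SVP and 20.0 kcal/mol at ωB97X-D/def2-TZVP.

Now turn to the other side of the step. At the geometry's own level the calculation finds a reaction energy in electronic energy between the separate, relaxed molecules of the two sides at B3LYP-D3(BJ)/def2-SVP in the gas phase that comes to -46.0 kcal/mol. Next in the order of the names stands a reaction energy in electronic energy between the separate, relaxed molecules of the two sides at PBE0-D3(BJ)/def2-SVP//B3LYP-D3(BJ)/def2-SVP in the gas phase that comes to -53.6 kcal/mol. With the third name you get a reaction energy in electronic energy between the separate, relaxed molecules of the two sides at ωB97X-D/def2-SVP//B3LYP-D3(BJ)/def2-SVP in the gas phase that comes to -53.0 kcal/mol. The fourth level yields a reaction energy in electronic energy between the separate, relaxed molecules of the two sides at ωB97X-D/def2-TZVP//B3LYP-D3(BJ)/def2-SVP in the gas phase that comes to -46.5 kcal/mol.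

What remains? The shifts of the barrier against the geometry's own level, in the same order. To begin, in electronic energy in the gas phase, the change from B3LYP-D3(BJ)/def2-SVP to PBE0-D3(BJ)/def2-SVP//B3LYP-D3(BJ)/def2-SVP moves the barrier, counted from the separated molecules, by 0.1 kcal/mol, which counts as about the same. Then, in electronic energy in the gas phase, the change from B3LYP-D3(BJ)/def2-SVP to ωB97X-D/def2-SVP//B3LYP-D3(BJ)/def2-SVP raises the barrier, counted from the separated molecules, by 3.9 kcal/mol. And to close the series, in electronic energy in the gas phase, the change from B3LYP-D3(BJ)/def2-SVP to ωB97X-D/def2-TZVP//B3LYP-D3(BJ)/def2-SVP raises the barrier, counted from the separated molecules, by 7.6 kcal/mol.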